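`C1CCC([CH2:1]/[CH:7]=[CH:11]\[CH:8]=[CH:10]/[CH:5]=[CH2:3])C1>>C1CCC(/[CH:1]=[CH:7]/[CH:11]=[CH:8]\[CH:10]=[CH:5]/[CH3:3])C1`

`Fc1ccc([CH2:1]/[CH:7]=[CH:11]\[CH:8]=[CH:10]/[CH:5]=[CH2:3])cc1>>Fc1ccc(/[CH:1]=[CH:7]/[CH:11]=[CH:8]\[CH:10]=[CH:5]/[CH3:3])cc1`

Each of the two reactions drawn here, read from left to right, is a [1,7]-sigmatropic hydrogen shift.

The cyclopentyl member and the 4-fluorophenyl member share the chain that reacts: seven carbons in a row, C1, C7, C11, C8, C10, C5 and C3. In each starting molecule C1 is a methylene carbon carrying H1, the double bonds lie at C7-C11, C8-C10 and C5-C3, and C3 is the methylene end of the chain. For a synthetic chemist, this is a hydrogen moving from one end of the chain to the other. The bond H1-C3 forms and the bond H1-C1 breaks. In the same step C7-C11, C8-C10 and C5-C3 each drop to a single bond, and C1-C7, C11-C8 and C10-C5 each rise to a double bond.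

The one change between the two reactions is the group on C1, an atom that loses a bond. In the cyclopentyl member that group is a saturated five-membered carbon ring. In the 4-fluorophenyl member it is a benzene ring with fluorine on the ring carbon opposite C1. Each product is a conjugated triene with a methyl end at C3, and C1 is now a double-bond carbon carrying the group.

The two barriers have one kind of zero: the reactant at its lowest located minimum; which barrier is the lower is said only for gaps over 1.0 kcal/mol; the numbers compared are electronic energies at B3LYP-D3(BJ)/def2-SVP; the energies in both media rest on the geometries optimised in the gas phase.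

The barriers in the gas phase are 20.6 kcal/mol for the cyclopentyl member and 18.2 kcal/mol for the 4-fluorophenyl member: the two lie 2.4 kcal/mol apart, and the 4-fluorophenyl member has the lower barrier.

For the cyclopentyl member the barrier in a conductor-like polarizable continuum model of acetonitrile is 21.2 kcal/mol, for the 4-fluorophenyl member it is 18.9 kcal/mol, a gap of 2.3 kcal/mol with the 4-fluorophenyl member as the lower.

The change from the gas phase to the conductor-like model of acetonitrile moves the cyclopentyl member's barrier by +0.6 kcal/mol and the 4-fluorophenyl member's by +0.7 kcal/mol; with its sign, as the 4-fluorophenyl member's barrier less the cyclopentyl member's, the gap reads -2.4 kcal/mol and then -2.3 kcal/mol: a move of 0.1 kcal/mol.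

Across 164 counted pairs of 66 reactions in this class, a single barrier moves by a median of 0.5 kcal/mol, the gap of a pair by a median of 0.1 kcal/mol, signs left aside; eight of ten gaps keep within 0.5 kcal/mol; 102 of the pairs have a gap that is called in the gas phase: in the conductor-like model of acetonitrile the order is kept in 95 of these, turned round in none and too close to call in 7; this pair is among those counted.

Turning to a further pair of the class, the gap in the gas phase carries over to the conductor-like model of acetonitrile as it is, within 0.5 kcal/mol in eight cases of ten; the barriers themselves move at least twice as far: 0.5 kcal/mol in the median against 0.1 kcal/mol; what is counted is how the change of medium carries through a pair, not the error of the continuum model.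

Here the gap moves by 0.1 kcal/mol and so lies within the 0.5 kcal/mol that eight of ten keep; the order of the two holds, with the 4-fluorophenyl member the lower in the gas phase as in the conductor-like model of acetonitrile.

How often such an estimate holds was counted on some computed cases of the class; for further cases it may hold less often.

With the geometries unchanged, a better level, ωB97M-V/def2-TZVP, gives gas-phase barriers of 26.8 kcal/mol for the cyclopentyl member and 25.2 kcal/mol for the 4-fluorophenyl member.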